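The ring of atoms in which the bonds change has six members at the saddle point, and the reaction as drawn is `[NH:8]=[CH2:7].C[C:6](N)([CH:9]=O)[NH2:1]>>[H]/[N:1]=[C:6](/C)N.O=[CH:9][CH2:7][NH2:8]`. A class here gathers steps in which the same bonds change; in this step a carbon-carbon bond forms, a hydrogen-nitrogen bond forms, a carbon-carbon bond breaks, a hydrogen-nitrogen bond breaks, a carbon-nitrogen single bond becomes a double bond and a carbon-nitrogen double bond becomes a single bond; its fellow members are steps that start from two molecules, from a public data set, recomputed here. The class takes in which changing bonds share an atom and leaves out all else in a structure; in size the members go up to 10 non-hydrogen atoms.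

One molecule is methanimine: C7 is a methylene end, N8 carries one hydrogen, and a double bond joins the two. The other is an aldehyde built round C6, a carbon with four non-hydrogen neighbours: a methyl group, the amino nitrogen N1, another amino group and the formyl carbon C9. C9 carries the aldehyde oxygen and one hydrogen. N1 carries two hydrogens, and one of them is H1. The ring at the saddle point runs C6, C9, C7, N8, H1, N1. The C9-C6 bond breaks and the new C7-C9 bond forms, and the formyl group ends up on the methylene carbon. The H1-N1 bond breaks and the new N8-H1 bond forms. C7-N8 drops to a single bond, and C6-N1 rises to a double bond. New in the products: C6 bears the methyl group, the other amino group and a doubly bonded N1 with one hydrogen, which makes acetamidine; C7 bears the formyl group and an amino nitrogen N8, which makes aminoacetaldehyde.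

In this class two molecules meet at the saddle point; level, geometries and harmonic frequencies: B3LYP-D3(BJ)/def2-SVP; ideal gases, 298.15 K, 1 atm each; barriers count from the separated molecules. From electronic to Gibbs free energy a barrier adds three changes: zero-point energy, thermal enthalpy, and entropy times minus the temperature. In free energy the barrier of this step reads 45.4 kcal/mol, in electronic energy 33.8 kcal/mol: they differ by the correction, +11.6 kcal/mol. Taken alone the entropy term amounts to +13.0 kcal/mol; joining two freely moving molecules into one unit at the saddle point trades translation and rotation for vibration. Among 91 steps of this class the correction runs from +8.4 kcal/mol to +11.7 kcal/mol in four cases of five, with +10.5 kcal/mol as its median; the step told here lies inside that range. With only the electronic barrier of a further step in hand: add 10.5 kcal/mol, keep 2.1 kcal/mol as margin; at least four of five counted steps lay inside. Here: 44.3 kcal/mol by the sum, 45.4 kcal/mol by the calculation: 1.1 kcal/mol apart, inside the margin. This step's electronic barrier is better taken from ωB97M-V/def2-TZVP, which on the same geometries gives 47.6 kcal/mol.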